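What can be read off the drawings before any number is trusted? Both reactants are five-membered rings, the methoxycarbonyloxy member `COC(=O)O[C:3]1=[CH:8][C@H:5](c2ccccc2)[S:4](=O)(=O)[CH2:1]1` and the acetyl member `CC(=O)[C:3]1=[CH:8][C@H:5](c2ccccc2)[S:4](=O)(=O)[CH2:1]1`. In each ring, S4 carries two oxygens and sits between C1, a methylene carbon, and C5, which bears the phenyl group. C3 and C8 share the ring double bond. The reaction is `COC(=O)O[C:3]1=[CH:8][C@H:5](c2ccccc2)[S:4](=O)(=O)[CH2:1]1>>COC(=O)O[C:3](/[CH:8]=[CH:5]/c1ccccc1)=[CH2:1].O=[S:4]=O`, with the acetyl member following the same labels. C1-S4 and C5-S4 break, and sulfur dioxide leaves. C5-C8 and C3-C1 rise to a double bond, while C8-C3 drops to a single bond.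

The one change sits on C3. That atom has no bond to S4, but it stands next to C1, which gives up its bond to S4, and it belongs to both C8-C3 and C3-C1.

What should the group on C3 do to the barrier? The forecaster reasoned that departing sulfur dioxide would act as an electron acceptor and the carbon fragment as a donor. The forecaster expected the oxygen on C3 to pass lone-pair density into the forming diene. The acetyl carbonyl was thought to pull density out of the alkene, which would leave a poorer donor. The forecaster concluded that the methoxycarbonyloxy member would have the lower barrier, and that a definite gap would separate the two.

Now the energies: what follows is electronic energy at ωB97M-V/def2-TZVP on geometries from B3LYP-D3(BJ)/def2-SVP in the gas phase wherever nothing else is named, with each barrier counted from the reactant at its lowest located minimum. The blind forecast that the methoxycarbonyloxy member would have the lower barrier does not hold: the barrier in electronic energy above the reactant at its lowest located minimum at ωB97M-V/def2-TZVP//B3LYP-D3(BJ)/def2-SVP in the gas phase for the acetyl member, 28.0 kcal/mol, is lower than that for the methoxycarbonyloxy member, 29.2 kcal/mol. As for the size of the gap, the blind forecast of 2.0 kcal/mol for the gap by which the methoxycarbonyloxy member would lie below the other, both barriers taken in electronic energy above the reactant at its lowest located minimum at ωB97M-V/def2-TZVP//B3LYP-D3(BJ)/def2-SVP in the gas phase, came out 3.2 kcal/mol too large. Going from the acetyl group to the methoxycarbonyloxy group on C3, the barrier in electronic energy above the reactant at its lowest located minimum at ωB97M-V/def2-TZVP//B3LYP-D3(BJ)/def2-SVP in the gas phase of the methoxycarbonyloxy member lies 1.2 kcal/mol above that of the acetyl member.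

What has to be known next is how each transition state treats the two bonds to sulfur. The bond orders are of Wiberg's kind, in the IAO basis, at B3LYP-D3(BJ)/def2-SVP. C1 stands next to C3, and the bond to ask about next is C1-S4. How long is it at each saddle point? C1-S4 at the transition state of the methoxycarbonyloxy member, 2.14 Å, is longer than that bond at the transition state of the acetyl member, 2.08 Å. How far has it changed? The share of its change in bond order that C1-S4 has made at the transition state of the methoxycarbonyloxy member, 41%, is larger than that at the transition state of the acetyl member, 33%.

And C5-S4, on the carbon that bears the phenyl group? The two members are about the same in the C5-S4 distance and the share of its change in bond order that C5-S4 has made, all at the transition state. Within a single transition state, which of the two bonds to sulfur has moved on the furthest? C5-S4 is further along than C1-S4 at the transition state of the methoxycarbonyloxy member, and at the transition state of the acetyl member, C1-S4 is less advanced than C5-S4. Where on the path does the saddle point stand? The transition state is central in both members.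

Where does the step end? The reaction energy in electronic energy between the separate, relaxed molecules of the two sides at ωB97M-V/def2-TZVP//B3LYP-D3(BJ)/def2-SVP in the gas phase for the methoxycarbonyloxy member, 14.0 kcal/mol, is lower than that for the acetyl member, 16.3 kcal/mol.

A final question: does the order of the two barriers depend on the method? The barrier in electronic energy above the reactant at its lowest located minimum at B3LYP-D3(BJ)/def2-SVP in the gas phase for the methoxycarbonyloxy member, 15.5 kcal/mol, is higher than that for the acetyl member, 14.1 kcal/mol.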